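What could the forecaster see? It had the structures and the bonds that change, and it had no number from the calculation. The reaction as drawn is `[CH:3]([c:9]1c2nc(cc(NCc3cnccc3)n2nc1)-c1ccccc1)=[CH2:7].[C:2](C)(C)C>>n1c(-c2ccccc2)cc(n2nc[c:9]([CH:3][CH2:7][C:2](C)(C)C)c21)NCc1cnccc1`. The change drawn is an addition of a carbon radical to the unsubstituted end of a vinyl arene. In the labels, C2 is the radical carbon of the tert-butyl radical, C7 is the methylene end of the vinyl group, and C3 joins that group to C9 of the fused ring system. C7-C2 forms and C7-C3 becomes a single bond. In the product the unpaired electron stands on C3.

What has to be known to estimate the climb? First, would the ring system help the attack? The forecaster reasoned that the tert-butyl radical would be strongly nucleophilic and that polar help from the ring system would be modest. The forecaster judged that the three methyl groups would add only a small cost at C7. The substrate should therefore behave much like a styrene. What about the reference point of the barrier? The forecaster pictured the partners held together over the large ring surface, and it reasoned that this attraction would add to the barrier. The tighter transition state should also cost some free energy through lost soft motions. And how long should the new bond be? The forecaster reasoned that a strong new bond and a weak lost pi bond would make the transition state early, with C7-C2 long.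

Before any number counts, the terms need fixing: values are gas-phase free energy (298 K, 1 atm, Grimme's treatment of low modes), measured from the partners' complex. OrbMol v2 (a neural network potential) produced the energies and coordinates.

How high is the climb? The computation returns an 8.9 kcal/mol barrier. The blind forecast of 7.0 kcal/mol for the barrier turned out 1.9 kcal/mol too low. Just one starting arrangement and conformer of the partners was followed.

And the energy balance between reactants and product? The step has a reaction energy of -20.3 kcal/mol, between the two end minima.

What of the double bond under attack? The optimised structures have C7-C3 at 1.33 Å at the reactant end of the path, C7-C3 at 1.35 Å at the saddle and C7-C3 at 1.49 Å in the path's last minimum. The link from C3 into the ring needs the same check, and there the computed values are C3-C9 at 1.45 Å at the reactant end of the path, C3-C9 at 1.44 Å at the transition state and C3-C9 at 1.40 Å at the path's end.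

The new bond is the remaining question. The calculation places C7-C2 at 1.55 Å in the path's last minimum and C7-C2 at 2.34 Å in the transition state. The forecast of 2.32 Å for C7-C2 lay 0.02 Å too short. The potential was fitted to ωB97M-V with def2-TZVPD.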